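`CC(=O)C(=O)[CH:3]=[O:8]`

Three atoms, C3, H3 and O8, make up the ring of reacting atoms at the saddle point of `CC(=O)C(=O)[CH:3]=[O:8]>>CC(=O)C([O-])=[C+:3][OH:8]`. In the reactant `CC(=O)C(=O)[CH:3]=[O:8]` these three atoms belong to the aldehyde end of a chain that carries two further carbonyl groups and a methyl group. H3 is bonded to C3, and C3 is joined to O8 by a double bond. In the product `CC(=O)C([O-])=[C+:3][OH:8]` the same hydrogen is bonded to O8. Two bonds are therefore exchanged as drawn: C3-H3 breaks and O8-H3 forms. The hydrogen moves between two atoms that are themselves bonded to each other, and this closes the ring of three. In the drawn product C3 keeps two neighbours and bears a positive formal charge, while the oxygen on the adjacent carbon bears a negative one. C3-O8 drops to a single bond in the drawn structures, as does the C=O of the adjacent carbon, while the bond from C3 to that carbon rises to a double bond.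

The saddle point and the minima on both sides of it were optimised at B3LYP-D3(BJ)/def2-SVP in the gas phase. Every other level enters as a single point on those geometries. How high is the climb to the three-membered ring, and how much does the number move when the level changes? Where does the product end of the path lie in energy?

On the convention, barriers are counted from the minimum at the reactant end of the path; unless something else is named they are given in electronic energy, in the gas phase, at B3LYP-D3(BJ)/def2-SVP. At the geometry's own level the calculation gives a barrier of 82.7 kcal/mol in electronic energy above the minimum at the reactant end of the path at B3LYP-D3(BJ)/def2-SVP in the gas phase. For the product end it gives a reaction energy of 46.3 kcal/mol in electronic energy between the minima at the two ends of the path at B3LYP-D3(BJ)/def2-SVP in the gas phase.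

The next functional comes with a triple-zeta basis set. Here the calculation gives a barrier of 82.9 kcal/mol in electronic energy above the minimum at the reactant end of the path at M06-2X/def2-TZVP//B3LYP-D3(BJ)/def2-SVP in the gas phase. Against the starting level, going from B3LYP-D3(BJ)/def2-SVP to M06-2X/def2-TZVP//B3LYP-D3(BJ)/def2-SVP, in electronic energy in the gas phase, moves the barrier, counted from the minimum at the reactant end of the path, by 0.2 kcal/mol, which counts as about the same. The product end comes out with a reaction energy of 44.9 kcal/mol in electronic energy between the minima at the two ends of the path at M06-2X/def2-TZVP//B3LYP-D3(BJ)/def2-SVP in the gas phase.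

The third functional uses the same triple-zeta basis set. The calculation gives a barrier of 81.2 kcal/mol in electronic energy above the minimum at the reactant end of the path at ωB97M-V/def2-TZVP//B3LYP-D3(BJ)/def2-SVP in the gas phase, and for the product end a reaction energy of 43.9 kcal/mol in electronic energy between the minima at the two ends of the path at ωB97M-V/def2-TZVP//B3LYP-D3(BJ)/def2-SVP in the gas phase. As for the shift, going from B3LYP-D3(BJ)/def2-SVP to ωB97M-V/def2-TZVP//B3LYP-D3(BJ)/def2-SVP, in electronic energy in the gas phase, lowers the barrier, counted from the minimum at the reactant end of the path, by 1.5 kcal/mol.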